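Two bonds have to be made in `Clc1ccc(/[CH:5]=[S+:4]/[O-:9])cc1.C[C:6]#[C:3]CO>>C[C:6]1=[C:3](CO)[C@@H:5](c2ccc(Cl)cc2)[S:4][O:9]1`: C5-C3 and O9-C6. C5-S4, drawn double in the reactant `[O-]/[S+]=C/c1ccc(Cl)cc1`, drops to a single bond. C3-C6, drawn triple in `CC#CCO`, is drawn double in the ring of the product.

Read the partners atom by atom. In `[O-:9]/[S+:4]=[CH:5]/c1ccc(Cl)cc1`, S4 stands between C5 and O9, with the formal positive charge on S4 and the negative charge on O9. C5 carries a hydrogen and the chlorophenyl group. In `C[C:6]#[C:3]CO`, C3 carries the hydroxymethyl group and C6 the methyl group. Each new bond joins one end of the chain of C5, S4 and O9 to one carbon of the alkyne: C5 goes to C3, and O9 goes to C6.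

In the drawn product `C[C:6]1=[C:3](CO)[C@@H:5](c2ccc(Cl)cc2)[S:4][O:9]1`, the atoms C5, S4, O9, C6 and C3 make up a five-membered ring, both formal charges are gone, and C5 is a stereocentre. The chlorine and the hydroxyl oxygen take part in none of the drawn bond changes.

The step drawn here, read from left to right, is a 1,3-dipolar cycloaddition of a sulfine (a thiocarbonyl oxide) to an alkyne.

Two conventions apply from here on. Unless something else is named, an energy here is an electronic energy at B3LYP-D3(BJ)/def2-SVP in the gas phase, and a barrier is counted from the complex of the two partners. Bond orders are Wiberg bond orders in the IAO basis.

Along the stretch in which C5-C3 and O9-C6 take shape, where does the transition state lie? The transition state lies at 38% of the stretch of the path in which the bonds change.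

How far have the bond changes come at that transition state? Judged by how far the bond changes have come at the transition state, 30% on average (under 40% early, over 60% late), the transition state is early; the per cent of the stretch says where it lies on the way, which is another measure. Along the path the bonds change in one stage.

How high does the path reach at the transition state? The calculation finds a 17.0 kcal/mol barrier in electronic energy above the complex of the two partners at B3LYP-D3(BJ)/def2-SVP in the gas phase. Beside it stands a 23.7 kcal/mol barrier in electronic energy above the complex of the two partners at ωB97M-V/def2-TZVP//B3LYP-D3(BJ)/def2-SVP in the gas phase.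

How do C5-C3 and O9-C6 stand a stretch beyond the transition state? 50% into the stretch of the path in which the bonds change, the electronic energy at B3LYP-D3(BJ)/def2-SVP in the gas phase stands at 14.5 kcal/mol above the complex of the two partners; C5-C3 is 2.06 Å long (bond order 0.52), O9-C6 is 2.03 Å long (0.44).

And where do C5-C3 and O9-C6 stand near the close of the stretch? 99% into that stretch the energy stands at -36.2 kcal/mol; C5-C3 is 1.58 Å long (bond order 0.95), O9-C6 is 1.40 Å long (1.00).

At 99% of that stretch the path is not yet at its end: the energy there lies 17.8 kcal/mol above the minimum at the product end of the path. For the step as drawn, the calculation gives a -54.0 kcal/mol reaction energy in electronic energy between the minima at the two ends of the path at B3LYP-D3(BJ)/def2-SVP in the gas phase. Oxidised sulfur needs a larger basis than def2-SVP. This step's reaction energy is better taken from ωB97M-V/def2-TZVP, which on the same geometries gives -46.5 kcal/mol.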